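`CC(C)(C)[C:9]#[N+:6][N-:2]C.FC[C:7]#[CH:4]>>CC(C)(C)[c:9]1[n:6][n:2](C)[cH:4][c:7]1CF`

`CC[C:9]#[N+:6][N-:2]C.FC[C:7]#[CH:4]>>CC[c:9]1[n:6][n:2](C)[cH:4][c:7]1CF`

Taken from left to right as drawn, each of the two reactions is a 1,3-dipolar cycloaddition of a nitrile imine to an alkyne.

Both members have the same alkyne on the left-hand side, with hydrogen on C4 and a fluoromethyl group on C7, these two carbons being joined by a triple bond. Its partner on that side is a nitrile imine, a chain C9, N6, N2 with a triple bond C9-N6, a formal positive charge on N6, a formal negative charge on N2 and a methyl group on N2. The right-hand side of each member is one neutral molecule, a pyrazole: a ring of five atoms, N2, N6, C9, C7 and C4, with no formal charges. It has two bonds that the left-hand side lacks, C9-C7 and N2-C4, and these close the ring. No bond is gone as drawn: C9-N6 and C7-C4, triple on the left, are ring bonds on the right. The one group that is changed sits on C9: tert-butyl in the tert-butyl member, ethyl in the ethyl member. On the left-hand side it is bonded to the carbon end of the nitrile imine, on the right-hand side to the ring carbon between N6 and C7, and on both sides C9 is an atom whose bonds change.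

Reaction energies are ranked with their signs, the more negative being the lower, and not ranked at 1.0 kcal/mol or less apart; the four reaction energies are electronic energies, computed for the gas phase; a reaction energy is, for both members, the difference between the separate, relaxed molecules of the two sides, left-hand side subtracted from right-hand side; reactants and products keep the structures optimised at B3LYP-D3(BJ)/def2-SVP, at whichever level their energy is computed. For the reaction energy at B3LYP/def2-SVP the calculation returns -106.7 kcal/mol for the tert-butyl member and -108.8 kcal/mol for the ethyl member; the difference comes to 2.1 kcal/mol, and the lower value belongs to the ethyl member. The tert-butyl member's reaction energy at B3LYP-D3(BJ)/def2-SVP amounts to -114.7 kcal/mol, the ethyl member's to -115.4 kcal/mol, 0.7 kcal/mol from each other: no lower member is named. Subtracting the tert-butyl member's reaction energy from the ethyl member's gives the energy of a formal exchange: the ethyl member's reaction forwards, the tert-butyl member's backwards. The shifts from B3LYP/def2-SVP to B3LYP-D3(BJ)/def2-SVP are -8.0 kcal/mol (the tert-butyl member) and -6.6 kcal/mol (the ethyl member); the difference reads -2.1 kcal/mol at B3LYP/def2-SVP and -0.7 kcal/mol at B3LYP-D3(BJ)/def2-SVP and so changes by 1.4 kcal/mol. For this class the count runs over 190 pairs, which draw on 199 reactions: signs aside, the median is 7.4 kcal/mol for a reaction energy's shift and 0.5 kcal/mol for a difference's change, and 1.1 kcal/mol bounds the change in eight pairs out of ten; 147 pairs can be ranked at B3LYP/def2-SVP, and at B3LYP-D3(BJ)/def2-SVP the ranking is unchanged in 132, reversed in none and lost, as too close, in 15; the pairs counted for the class include this pair. If a pair is a new one of this class, the difference at B3LYP/def2-SVP serves as the estimate at B3LYP-D3(BJ)/def2-SVP, to within 1.1 kcal/mol eight times out of ten; the lower member stays the lower in 132 of 147 pairs that can be ranked; for a single reaction energy the median shift is 7.4 kcal/mol: at least twice a difference's 0.5 kcal/mol; the counts compare one setting with the other and give no verdict on either level. This pair: a change of 1.4 kcal/mol in the difference, outside the 1.1 kcal/mol that covers eight pairs in ten; and a ranking is possible at B3LYP/def2-SVP (the ethyl member lower) but not at B3LYP-D3(BJ)/def2-SVP.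

How often such an estimate holds was counted on some computed cases of the class; for further cases it may hold less often.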